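`C[C@]1(C=O)C[C@:3]2(C)[N:7]=[N:8][C@H:5]1[N:6]=[N:4]2`

Reading the bridgeheads first: C3 carries a methyl group and has a methylene neighbour, while C5 carries a hydrogen and sits next to the quaternary carbon that holds a methyl group and the aldehyde group. C3 is bonded to N4 and N7, and C5 is bonded to N6 and N8.

The step as drawn: `C[C@]1(C=O)C[C@:3]2(C)[N:7]=[N:8][C@H:5]1[N:6]=[N:4]2>>C[C@]1(C=O)C[C:3](C)=[N:7][N:8]=[CH:5]1.[N:6]#[N:4]`.

As drawn, from left to right, this step is a retro-Diels-Alder loss of dinitrogen from the bicyclic adduct of an azine and an alkene.

From the drawing, C3-N4 and N6-C5 break, and N4 and N6 leave as dinitrogen. C3-N7 and C5-N8 rise to double bonds, and N8-N7 drops to a single bond.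

The forecaster reasoned that the departing bridge would trade a weak nitrogen-nitrogen double bond and two carbon-nitrogen single bonds for a strong triple bond. The forecaster expected a conjugated ring to remain, and it expected the whole exchange to run steeply downhill. The forecaster thought the adduct fragile because the bicyclic frame should already align the orbitals for both cleavages.

Now for how high the climb is. Barriers are counted from the reactant at its lowest located minimum; unless something else is named they are given in electronic energy, in the gas phase, at ωB97M-V/def2-TZVP//B3LYP-D3(BJ)/def2-SVP. Bare electronic energy comes first: the calculation gives a 12.3 kcal/mol barrier in electronic energy above the reactant at its lowest located minimum at ωB97M-V/def2-TZVP//B3LYP-D3(BJ)/def2-SVP in the gas phase. The blind forecast of 17.0 kcal/mol for the barrier in electronic energy above the reactant at its lowest located minimum at ωB97M-V/def2-TZVP//B3LYP-D3(BJ)/def2-SVP in the gas phase was 4.7 kcal/mol too high.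

Next, the kinds of energy, one at a time. Zero-point energy is the vibrational energy that a molecule retains even in its lowest state. With that term included, the climb is a 10.5 kcal/mol barrier in electronic energy with zero-point energy above the reactant at its lowest located minimum at ωB97M-V/def2-TZVP//B3LYP-D3(BJ)/def2-SVP in the gas phase. The enthalpy version is a 10.7 kcal/mol barrier in enthalpy above the reactant at its lowest located minimum at ωB97M-V/def2-TZVP//B3LYP-D3(BJ)/def2-SVP in the gas phase. Free energy enters as a 10.2 kcal/mol barrier in free energy (harmonic, 1 atm) above the reactant at its lowest located minimum at ωB97M-V/def2-TZVP//B3LYP-D3(BJ)/def2-SVP in the gas phase. Grimme's treatment of the low modes yields a 10.2 kcal/mol barrier in free energy (low modes after Grimme, 1 atm) above the reactant at its lowest located minimum at ωB97M-V/def2-TZVP//B3LYP-D3(BJ)/def2-SVP in the gas phase. Changing the standard state on that treatment leaves a 10.2 kcal/mol barrier in free energy (low modes after Grimme, 1 M) above the reactant at its lowest located minimum at ωB97M-V/def2-TZVP//B3LYP-D3(BJ)/def2-SVP in the gas phase. The harmonic counterpart is a 10.2 kcal/mol barrier in free energy (harmonic, 1 M) above the reactant at its lowest located minimum at ωB97M-V/def2-TZVP//B3LYP-D3(BJ)/def2-SVP in the gas phase.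

Now the same geometries with other levels. On the geometries optimised at B3LYP-D3(BJ)/def2-SVP, the saddle point's and those of the minima on both sides, the barrier in electronic energy above the reactant at its lowest located minimum in the gas phase comes to 9.4 kcal/mol at B3LYP-D3(BJ)/def2-SVP, 8.0 kcal/mol at B3LYP-D3(BJ)/def2-TZVP, 11.0 kcal/mol at M06-2X/def2-TZVP and 12.3 kcal/mol at ωB97M-V/def2-TZVP. Taking the geometry's own level as the reference, in electronic energy in the gas phase, the change from B3LYP-D3(BJ)/def2-SVP to B3LYP-D3(BJ)/def2-TZVP//B3LYP-D3(BJ)/def2-SVP lowers the barrier, counted from the reactant at its lowest located minimum, by 1.4 kcal/mol. Next, in electronic energy in the gas phase, the change from B3LYP-D3(BJ)/def2-SVP to M06-2X/def2-TZVP//B3LYP-D3(BJ)/def2-SVP raises the barrier, counted from the reactant at its lowest located minimum, by 1.6 kcal/mol.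

Continuum solvent comes last. Going from the gas phase to a conductor-like polarizable continuum model of acetonitrile at B3LYP-D3(BJ)/def2-SVP, in electronic energy, moves the barrier, counted from the reactant at its lowest located minimum, by 0.0 kcal/mol, which counts as about the same. Going from the gas phase to the SMD (solvation model based on density) continuum model of acetonitrile at B3LYP-D3(BJ)/def2-SVP, in electronic energy, moves the barrier, counted from the reactant at its lowest located minimum, by 0.3 kcal/mol, which counts as about the same. Going from the gas phase to a conductor-like polarizable continuum model of toluene at B3LYP-D3(BJ)/def2-SVP, in electronic energy, moves the barrier, counted from the reactant at its lowest located minimum, by 0.0 kcal/mol, which counts as about the same. Going from the gas phase to the SMD (solvation model based on density) continuum model of toluene at B3LYP-D3(BJ)/def2-SVP, in electronic energy, moves the barrier, counted from the reactant at its lowest located minimum, by 0.1 kcal/mol, which counts as about the same.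

Finally, where the step leads. The step has a reaction energy of -37.4 kcal/mol in electronic energy between the minima at the two ends of the path at ωB97M-V/def2-TZVP//B3LYP-D3(BJ)/def2-SVP in the gas phase. The geometry's own level gives a reaction energy of -35.0 kcal/mol in electronic energy between the minima at the two ends of the path at B3LYP-D3(BJ)/def2-SVP in the gas phase. The separated molecules give a reaction energy of -36.8 kcal/mol in electronic energy between the separate, relaxed molecules of the two sides at ωB97M-V/def2-TZVP//B3LYP-D3(BJ)/def2-SVP in the gas phase. As for where the step ends, the blind forecast of -58.0 kcal/mol for the reaction energy in electronic energy between the separate, relaxed molecules of the two sides at ωB97M-V/def2-TZVP//B3LYP-D3(BJ)/def2-SVP in the gas phase was 21.2 kcal/mol too low.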